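`Fc1ccc([C@H:4]2[CH:8]=[CH:1][O:2]2)cc1`

Question: what barrier does this step have, and what carries over from it to a next step of its class?

On C4 of the reactant `Fc1ccc([C@H:4]2[CH:8]=[CH:1][O:2]2)cc1` sit a para-fluorophenyl group and one hydrogen, and C4 is a stereocentre; its ring neighbours are O2 and C8, and C8 and C1 each bear one hydrogen. The reaction as drawn is `Fc1ccc([C@H:4]2[CH:8]=[CH:1][O:2]2)cc1>>Fc1ccc(/[CH:4]=[CH:8]/[CH:1]=[O:2])cc1`. The step drawn here, read from left to right, is a four-electron ring opening of a 2H-oxete.

The ring of the reactant has four atoms, O2, C1, C8 and C4, with a double bond between C1 and C8 and with single bonds from the oxygen to C1 and to C4. O2-C4 breaks, and the ring opens to a chain. O2-C1 rises to a double bond, and C1, with its one hydrogen, is now an aldehyde carbon. C8-C4 rises to a double bond, drawn trans, and the stereocentre at C4 is gone. C1-C8 drops to a single bond, which links the aldehyde carbon to the new alkene.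

Both barriers are electronic energies in the gas phase, counted from the reactant at its lowest located minimum, on geometries from B3LYP-D3(BJ)/def2-SVP. 15.9 kcal/mol at B3LYP-D3(BJ)/def2-SVP, 20.2 kcal/mol at ωB97M-V/def2-TZVP: this step's barrier moves by +4.3 kcal/mol between the two. Over 233 steps of the class, computed alike, that change has a median of +3.4 kcal/mol; its middle eight tenths run from +2.5 kcal/mol to +4.6 kcal/mol: this step lies inside that span. What carries over to a next step computed alike is the barrier at B3LYP-D3(BJ)/def2-SVP plus the class's median, with an allowance of 1.2 kcal/mol, as an estimate of the barrier at ωB97M-V/def2-TZVP: eight of ten or more of the counted steps lay inside. Left as it stands, this step's 15.9 kcal/mol at B3LYP-D3(BJ)/def2-SVP lies 4.3 kcal/mol from its barrier at ωB97M-V/def2-TZVP; the class's median added gives a sum of 19.3 kcal/mol, 0.9 kcal/mol away: within the allowance. This step belongs to the 233 steps counted.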